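`C1COC([C:3]#[N+:4][S-:9])O1.Fc1cc(F)cc([C:6]#[N:5])c1`

One position varies in this series, the group on C3, and four groups are tried there: 1,3-dioxolan-2-yl, ethyl, propyl and hydrogen. What has to be known before any energy is mentioned? The drawn structures, to begin with, and the 1,3-dioxolan-2-yl member serves as the example: `C1COC([C:3]#[N+:4][S-:9])O1.Fc1cc(F)cc([C:6]#[N:5])c1>>Fc1cc(F)cc(-[c:6]2[s:9][n:4][c:3](C3OCCO3)[n:5]2)c1`.

One reactant, `[S-:9][N+:4]#[C:3]C1OCCO1`, holds the chain C3, N4, S9, with a triple bond between C3 and N4, a positive formal charge on N4 and a negative formal charge on S9. The other reactant, `[N:5]#[C:6]c1cc(F)cc(F)c1`, is a benzene ring with two fluorines and a cyano group, whose carbon is C6 and whose nitrogen is N5. This molecule is the partner in all four members. The product, `Fc1cc(F)cc(-[c:6]2[n:5][c:3](C3OCCO3)[n:4][s:9]2)c1`, carries a new five-membered ring with two nitrogens, two carbons and one sulfur. Reading round that ring gives S9, N4, C3, N5, C6, and back to S9. Two bonds form: C3-N5 and S9-C6. The two ends of the chain thus close onto the two atoms of the cyano group. C3-N4 and N5-C6 are drawn as triple bonds on the left, and on the right they are bonds inside the ring.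

What differs from member to member? The group sits directly on C3, and C3 is itself an atom that takes up a new bond. In `[CH:3]#[N+:4][S-:9]` the atom on C3 is hydrogen. In `CCC#[N+][S-]` and `CCCC#[N+][S-]` it is the methylene end of an open chain, of two carbons in the ethyl group and of three in the propyl group. In `[S-][N+]#CC1OCCO1` the attached atom is a ring carbon that carries two oxygens, in a five-membered ring where two further carbons join those oxygens. As drawn, the members fall into three groups: hydrogen alone, ethyl and propyl with their open chains, and 1,3-dioxolan-2-yl with its ring. The questions are now plain. How high is the barrier in each group, and does anything else change from member to member along with it? Each answer has to come as a number, with no story attached.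

Before any energy is quoted, its terms need stating: what follows is electronic energy at ωB97M-V/def2-TZVP on geometries from B3LYP-D3(BJ)/def2-SVP in the gas phase, with each barrier counted from the separated molecules, wherever nothing else is named. Where does the member with the ring stand against an open chain? The barrier in electronic energy above the separated molecules at ωB97M-V/def2-TZVP//B3LYP-D3(BJ)/def2-SVP in the gas phase for the 1,3-dioxolan-2-yl member, 4.9 kcal/mol, and that for the ethyl member, 5.7 kcal/mol, are about the same. And the propyl chain against hydrogen? The barrier in electronic energy above the separated molecules at ωB97M-V/def2-TZVP//B3LYP-D3(BJ)/def2-SVP in the gas phase for the hydrogen member, 8.2 kcal/mol, is higher than that for the propyl member, 6.5 kcal/mol. The scale of the whole question is a range of 3.3 kcal/mol between the lowest and the highest value of the barrier in electronic energy above the separated molecules at ωB97M-V/def2-TZVP//B3LYP-D3(BJ)/def2-SVP in the gas phase in the series.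

A set of barriers tells nothing by itself about what comes with them, and a sceptic takes the candidates one at a time. The reaction energy comes next. For the four ring-forming reactions, in rising order of the reaction energy in electronic energy between the separate, relaxed molecules of the two sides at ωB97M-V/def2-TZVP//B3LYP-D3(BJ)/def2-SVP in the gas phase: the 1,3-dioxolan-2-yl member, -62.7 kcal/mol; the hydrogen member, -61.4 kcal/mol; the ethyl member, -58.6 kcal/mol, and the propyl member, -58.4 kcal/mol, about the same. Does the reaction energy go along with the barrier here?

Among the four members, in two of the four pairs that differ in both, the lower barrier in electronic energy above the separated molecules at ωB97M-V/def2-TZVP//B3LYP-D3(BJ)/def2-SVP in the gas phase goes with the lower reaction energy between the separate, relaxed molecules of the two sides, in the other two with the higher: the two do not go one way together.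

Now the lengths at the saddle point. How long is C3-N5 in each member? In rising order of the length of C3-N5 at the transition state: the hydrogen member, 2.05 Å; the propyl member, 2.09 Å, and the 1,3-dioxolan-2-yl member, 2.10 Å, and the ethyl member, 2.10 Å, about the same. And S9-C6, the other new bond? The calculation has S9-C6 measuring 2.75 Å at the transition state of the hydrogen member, beside S9-C6 measuring 2.64 Å at the transition state of the 1,3-dioxolan-2-yl member. Next to these stand S9-C6 measuring 2.61 Å at the transition state of the ethyl member and S9-C6 measuring 2.59 Å at the transition state of the propyl member.

A length by itself leaves open how much of each bond exists at that point, and that calls for a number of its own. Bond order is the measure used, and by bond order is meant the Wiberg bond order in the IAO basis, at B3LYP-D3(BJ)/def2-SVP. How far have the new bonds come? For two of the groups, the two forming bonds have made 21% of their change in bond order on average at the transition state of the hydrogen member, and the two forming bonds have made 21% of their change in bond order on average at the transition state of the 1,3-dioxolan-2-yl member. Turning to the open chains, the two forming bonds have made 22% of their change in bond order on average at the transition state of the ethyl member, and the two forming bonds have made 23% of their change in bond order on average at the transition state of the propyl member. Where does that put the saddle point on the path? The transition state is early in all four members.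

One question stays open: is the change shared evenly between the two new bonds, or does one of them run ahead? In rising order of the synchronicity at the transition state: the hydrogen member, 0.88; the 1,3-dioxolan-2-yl member, 0.97, and the ethyl member, 0.98, and the propyl member, 0.99, about the same. Member by member, C3-N5 and S9-C6 are about equally far along at the transition state of the hydrogen member, and at the transition state of the 1,3-dioxolan-2-yl member, C3-N5 and S9-C6 are about equally far along. At the transition state of the ethyl member, S9-C6 and C3-N5 are about equally far along, and at the transition state of the propyl member, S9-C6 and C3-N5 are about equally far along.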